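The forecaster had the drawn structures, the list of bonds that change, and the question. It had no number from any calculation. The starting molecule is `O=[C:3]([CH3:2])[CH2:5][C:6]#[N:1]`, a ketone with a methyl group on one side of the carbonyl carbon C3 and a methylene carbon C5 bearing a cyano group on the other. The two fragments are `O=[C:3]=[CH2:2]` and `[NH:1]=[C:6]=[CH2:5]`.

What has to happen can be read off the drawings. N1-H2 forms, C2-H2 breaks and C3-C5 breaks. The atoms N1, H2, C2, C3, C5 and C6 close a ring of six at the transition state.

How would the hydrogen get across? The forecaster pictured a closed loop of shifting electrons, with no radicals and no separated charges. It reasoned that the nitrogen should be a reluctant acceptor, since its lone pair was thought to lie along the axis of the cyano group. The forecaster thought that the neighbouring carbonyl group should make the methyl hydrogen easier to give up, and that the cyano group should let C5 carry developing negative character.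

Where on the path would the saddle point lie? The forecaster held that both fragments, as cumulenes, should be costly to make. It expected the transition state to stand toward the fragments for that reason, with the carbon-carbon bond stretched a long way and the new bond to nitrogen mostly made.

How high would the climb be? The forecaster argued that nothing polar would help and that the cost of the fragments should show in the barrier.

Now the geometry. The calculation finds that the path runs in one stage. At the reactant end it gives C2-H2 at 1.10 Å at the reactant end of the path and C3-C5 at 1.55 Å. The saddle point shows N1-H2 at 1.28 Å and C2-H2 at 1.45 Å and C3-C5 at 2.50 Å at the transition state. In the finished ketenimine the calculation puts N1-H2 at 1.03 Å at the product end of the path.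

How much bonding remains in the ring? One convention is needed here: bond orders are Wiberg bond orders in the IAO basis and charges are IAO charges, at B3LYP-D3(BJ)/def2-SVP. The calculation gives an N1-H2 bond order of 0.45 at the transition state, a C2-H2 bond order of 0.41 and a C3-C5 bond order of 0.23. As an overall gauge, the three forming and breaking bonds have made 62% of their change in bond order on average.

What happens to the charge on C5, where the forecaster looked for negative character? The calculation gives a charge of -0.33 e on C5 at the reactant end of the path and then a charge of -0.46 e on C5 at the transition state.

The energies need their convention too: unless something else is named, an energy here is an electronic energy at ωB97M-V/def2-TZVP on geometries from B3LYP-D3(BJ)/def2-SVP in the gas phase, and a barrier is counted from the minimum at the reactant end of the path. For the climb the calculation gives a barrier of 73.4 kcal/mol in electronic energy above the minimum at the reactant end of the path at ωB97M-V/def2-TZVP//B3LYP-D3(BJ)/def2-SVP in the gas phase. For the whole step it gives a reaction energy of 46.3 kcal/mol in electronic energy between the minima at the two ends of the path at ωB97M-V/def2-TZVP//B3LYP-D3(BJ)/def2-SVP in the gas phase.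

The guesses can now be taken one at a time. On the position of the saddle point, the blind forecast that the transition state would be late holds: this is a late transition state. On the new bond to nitrogen, the blind forecast of 1.35 Å for N1-H2 at the transition state came out 0.07 Å too long, which counts as a hit. On the carbon-carbon bond, the forecast of 2.15 Å for C3-C5 came out 0.35 Å too short. On the height of the climb, the blind forecast of 68.0 kcal/mol for the barrier in electronic energy above the minimum at the reactant end of the path at ωB97M-V/def2-TZVP//B3LYP-D3(BJ)/def2-SVP in the gas phase came out 5.4 kcal/mol too low.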